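`CC(=O)OC[C@H:9]([C:8]#[CH:1])[O:3][S:5]C`

I start with the ring. At the saddle point the reacting atoms form a ring of five atoms: C1, C8, C9, O3 and S5. I write the step down as drawn: `CC(=O)OC[C@H:9]([C:8]#[CH:1])[O:3][S:5]C>>CC(=O)OC[CH:9]=[C:8]=[CH:1][S@@:5](C)=[O:3]`.

I read the left side. C9 carries three things I care about: a methylene bearing the acetate group, the alkyne carbon C8 and the oxygen O3. O3 is bonded to S5, and S5 bears a methyl group. C1 is the alkyne end, with its one hydrogen. Now the right side. S5 sits on C1 and keeps its methyl group. O3 stays on S5. C1, C8 and C9 form a chain of two double bonds.

So I can name the changes. C1-S5 forms. C9-O3 breaks. C8-C9 rises to a double bond. O3-S5 rises to a double bond. C1-C8 is drawn triple on the left and double on the right.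

As drawn, from left to right, this step is a [2,3]-sigmatropic rearrangement of a propargylic sulfenate to an allenyl sulfoxide.

The saddle point and the minima on both sides were optimised at B3LYP-D3(BJ)/def2-SVP. Every other level is a single point on those geometries. I have three questions. How high is the saddle point? How far does that number differ from level to level? What reaction energy does each level give, and with which sign?

Unless the sentence names something else, read every energy as electronic energy at B3LYP-D3(BJ)/def2-SVP in the gas phase and every barrier as measured from the reactant at its lowest located minimum.

I begin with the geometry's own level, which has a 21.9 kcal/mol barrier at B3LYP-D3(BJ)/def2-SVP in the gas phase, in electronic energy, above the reactant at its lowest located minimum. The first single point yields a 25.5 kcal/mol barrier at M06-2X/def2-TZVP//B3LYP-D3(BJ)/def2-SVP in the gas phase, in electronic energy, above the reactant at its lowest located minimum. I take the next name, with the small basis set, and find a 22.5 kcal/mol barrier at PBE0-D3(BJ)/def2-SVP//B3LYP-D3(BJ)/def2-SVP in the gas phase, in electronic energy, above the reactant at its lowest located minimum. Its partner with the other basis set brings a 17.4 kcal/mol barrier at PBE0-D3(BJ)/def2-TZVP//B3LYP-D3(BJ)/def2-SVP in the gas phase, in electronic energy, above the reactant at its lowest located minimum. The third name, again with the small basis set, has a 28.1 kcal/mol barrier at ωB97X-D/def2-SVP//B3LYP-D3(BJ)/def2-SVP in the gas phase, in electronic energy, above the reactant at its lowest located minimum. Its partner comes out at a 23.0 kcal/mol barrier at ωB97X-D/def2-TZVP//B3LYP-D3(BJ)/def2-SVP in the gas phase, in electronic energy, above the reactant at its lowest located minimum.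

Now the two ends of the step, in the same order. The geometry's own level has a reaction energy of 4.5 kcal/mol at B3LYP-D3(BJ)/def2-SVP in the gas phase, in electronic energy, between the reactant and the product, each at its lowest located minimum. The first single point yields a reaction energy of -1.3 kcal/mol at M06-2X/def2-TZVP//B3LYP-D3(BJ)/def2-SVP in the gas phase, in electronic energy, between the reactant and the product, each at its lowest located minimum. The next level brings a reaction energy of 3.1 kcal/mol at PBE0-D3(BJ)/def2-SVP//B3LYP-D3(BJ)/def2-SVP in the gas phase, in electronic energy, between the reactant and the product, each at its lowest located minimum. Its partner has a reaction energy of -10.1 kcal/mol at PBE0-D3(BJ)/def2-TZVP//B3LYP-D3(BJ)/def2-SVP in the gas phase, in electronic energy, between the reactant and the product, each at its lowest located minimum. Then I read a reaction energy of 6.7 kcal/mol at ωB97X-D/def2-SVP//B3LYP-D3(BJ)/def2-SVP in the gas phase, in electronic energy, between the reactant and the product, each at its lowest located minimum. The list closes with a reaction energy of -7.1 kcal/mol at ωB97X-D/def2-TZVP//B3LYP-D3(BJ)/def2-SVP in the gas phase, in electronic energy, between the reactant and the product, each at its lowest located minimum.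

I go back to the saddle point and set each level beside the geometry's own, one at a time.

I take the same order again. Set against B3LYP-D3(BJ)/def2-SVP, M06-2X/def2-TZVP//B3LYP-D3(BJ)/def2-SVP raises the barrier, counted from the reactant at its lowest located minimum, by 3.6 kcal/mol; both barriers are in electronic energy in the gas phase.

On to the next name. Set against B3LYP-D3(BJ)/def2-SVP, PBE0-D3(BJ)/def2-SVP//B3LYP-D3(BJ)/def2-SVP moves the barrier, counted from the reactant at its lowest located minimum, by 0.6 kcal/mol: the two values count as about the same; both barriers are in electronic energy in the gas phase.

Then its partner. Set against B3LYP-D3(BJ)/def2-SVP, PBE0-D3(BJ)/def2-TZVP//B3LYP-D3(BJ)/def2-SVP lowers the barrier, counted from the reactant at its lowest located minimum, by 4.5 kcal/mol; both barriers are in electronic energy in the gas phase.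

I finish with the third name. Set against B3LYP-D3(BJ)/def2-SVP, ωB97X-D/def2-SVP//B3LYP-D3(BJ)/def2-SVP raises the barrier, counted from the reactant at its lowest located minimum, by 6.2 kcal/mol; both barriers are in electronic energy in the gas phase.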